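Take nothing on trust, and begin at the reactant end, where the two molecules lie side by side and every bond is still as drawn. One partner is `[CH:1]#[N+:9][CH2-:3]`, a chain of three heavy atoms: C1, the positively charged N9, and the methylene carbon C3, which carries the formal negative charge. The other is `C[C:8]([N+](=O)[O-])=[CH2:4]`, an alkene in which C8 bears both a methyl group and a nitro group, while C4 is a plain methylene end. The product is `C[C@:8]1([N+](=O)[O-])[CH:1]=[N:9][CH2:3][CH2:4]1`, a ring of five atoms.

What has to happen between these drawings? C1-C8 forms and C3-C4 forms, and with them the ring closes. C8-C4 drops to a single bond, and C1-N9 drops from a triple to a double bond. In the product C8 holds four different neighbours: the methyl group, the nitro group, C1 and C4.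

The drawings leave several things open. How high is the climb? Where on the path does the transition state lie? How far apart are the bonding carbon atoms at the points along the way, and does the change come in one go or in separate episodes? Each of these needs a number, and each number needs a convention.

For the energies the convention is this: unless something else is named, an energy here is an electronic energy at B3LYP-D3(BJ)/def2-SVP in the gas phase, and a barrier is counted from the complex of the two partners. For the bonds, by bond order is meant the Wiberg bond order in the IAO basis.

Now walk the path. The thing to look at on the way up is the pair of gaps between the ends of the three-atom chain and the two alkene carbons. In the calculation, at 25% of the stretch of the path in which the bonds change the electronic energy at B3LYP-D3(BJ)/def2-SVP in the gas phase is 5.4 kcal/mol above the complex of the two partners, with C1-C8 at 2.57 Å (bond order 0.12), C3-C4 at 2.50 Å (0.18).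

Is the summit near this point? According to the computed path, the transition state lies at 33% of the stretch of the path in which the bonds change. A sceptic then asks how that position is to be judged against the bond changes themselves, and here judged by how far the bond changes have come, the transition state is early.

How high is the summit? The path's own level yields a barrier of 6.0 kcal/mol in electronic energy above the complex of the two partners at B3LYP-D3(BJ)/def2-SVP in the gas phase. Does a second method say the same? Set beside it, the second calculation gives a barrier of 7.6 kcal/mol in electronic energy above the complex of the two partners at ωB97M-V/def2-TZVP//B3LYP-D3(BJ)/def2-SVP in the gas phase.

Beyond the summit the question turns to each new bond in turn. For one of them, C3-C4 reaches half of its change at 48% of the stretch of the path in which the bonds change. For the other, C1-C8 reaches half of its change at 60% of that stretch. As to episodes, along the path the bonds change in one stage.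

What remains to be checked is the product end: have the two gaps become bonds of the ring, and where does the energy stand against the starting complex? There, at 99% of the stretch of the path in which the bonds change the electronic energy at B3LYP-D3(BJ)/def2-SVP in the gas phase is 55.3 kcal/mol below the complex of the two partners, with C1-C8 at 1.70 Å (bond order 0.87), C3-C4 at 1.60 Å (0.97).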